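Student: People say "the barrier" of this step as if it were one number, so what number is it?

Tutor: Take the bonds as drawn in `ClC(Cl)(Cl)[C:3]([O:7][C@H:4](C1OCCO1)[CH:9]=[CH2:5])=[NH:8]>>ClC(Cl)(Cl)[C:3](=[O:7])[NH:8][CH2:5]/[CH:9]=[CH:4]\C1OCCO1`: N8-C5 forms and O7-C4 breaks. C3-O7 rises to a double bond, and N8-C3 drops to a single bond. C4-C9 gains double-bond character, and C9-C5 drops to a single bond. The step drawn here, read from left to right, is a [3,3]-sigmatropic rearrangement of an allylic imidate to an amide (the Overman type). At the transition state the reacting atoms form a ring of six atoms, a chair. So what is open? How high does the saddle point stand? Which kind of energy is being quoted, and from which zero is it counted?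

Before any answer, we need a convention. The setting, unless another is named: electronic energy, ωB97M-V/def2-TZVP//B3LYP-D3(BJ)/def2-SVP, the gas phase; a barrier is measured from the reactant at its lowest located minimum. In that setting, the calculation finds a 40.0 kcal/mol barrier in electronic energy above the reactant at its lowest located minimum at ωB97M-V/def2-TZVP//B3LYP-D3(BJ)/def2-SVP in the gas phase.

Now walk through the kinds of energy, starting from that bare electronic value. Zero-point energy is the vibrational energy a molecule keeps even in its lowest vibrational state. Once it is counted, the step has a 38.9 kcal/mol barrier in electronic energy with zero-point energy above the reactant at its lowest located minimum at ωB97M-V/def2-TZVP//B3LYP-D3(BJ)/def2-SVP in the gas phase. Enthalpy comes next, and the saddle point stands at a 38.5 kcal/mol barrier in enthalpy above the reactant at its lowest located minimum at ωB97M-V/def2-TZVP//B3LYP-D3(BJ)/def2-SVP in the gas phase. As a shift, at B3LYP-D3(BJ)/def2-SVP in the gas phase, enthalpy in place of electronic energy lowers the barrier, counted from the reactant at its lowest located minimum, by 1.5 kcal/mol. Next in line is free energy, where the calculation has a 40.2 kcal/mol barrier in free energy (harmonic, 1 atm) above the reactant at its lowest located minimum at ωB97M-V/def2-TZVP//B3LYP-D3(BJ)/def2-SVP in the gas phase. As a shift, at B3LYP-D3(BJ)/def2-SVP in the gas phase, free energy (harmonic, 1 atm) in place of electronic energy moves the barrier, counted from the reactant at its lowest located minimum, by 0.2 kcal/mol, which counts as about the same. A different treatment of the low modes gives a 39.8 kcal/mol barrier in free energy (low modes after Grimme, 1 atm) above the reactant at its lowest located minimum at ωB97M-V/def2-TZVP//B3LYP-D3(BJ)/def2-SVP in the gas phase. What about the standard state? Moving to the other standard state gives a 40.2 kcal/mol barrier in free energy (harmonic, 1 M) above the reactant at its lowest located minimum at ωB97M-V/def2-TZVP//B3LYP-D3(BJ)/def2-SVP in the gas phase. With both changes in place, the step has a 39.8 kcal/mol barrier in free energy (low modes after Grimme, 1 M) above the reactant at its lowest located minimum at ωB97M-V/def2-TZVP//B3LYP-D3(BJ)/def2-SVP in the gas phase.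

So far each count has used the same zero. Is there another one? The minimum at the reactant end of the path is a starting point of its own, and from it the step has a 37.8 kcal/mol barrier in electronic energy above the minimum at the reactant end of the path at ωB97M-V/def2-TZVP//B3LYP-D3(BJ)/def2-SVP in the gas phase.

Where does the step lead? The step has a reaction energy of -18.6 kcal/mol in electronic energy between the minima at the two ends of the path at ωB97M-V/def2-TZVP//B3LYP-D3(BJ)/def2-SVP in the gas phase. The step shows a reaction energy of -23.7 kcal/mol in electronic energy between the minima at the two ends of the path at B3LYP-D3(BJ)/def2-SVP in the gas phase.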